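In `N#C[C:7]1=[CH:5][CH:2]=[CH:4][CH2:3][S:8](=O)(=O)[CH2:9]1>>N#C[C:7](/[CH:5]=[CH:2]\[CH:4]=[CH2:3])=[CH2:9].O=[S:8]=O`, two bonds have to break, C3-S8 and C9-S8, and between atoms that stand apart in the ring a new bond forms nowhere. Both breaking bonds end at S8, and that atom leaves the ring with its two oxygen atoms.

The step drawn here, read from left to right, is a cheletropic loss of sulfur dioxide from a 2,7-dihydrothiepine 1,1-dioxide to a hexa-1,3,5-triene whose middle double bond is cis along the chain.

What is the starting molecule? It is `N#C[C:7]1=[CH:5][CH:2]=[CH:4][CH2:3][S:8](=O)(=O)[CH2:9]1`, a ring of seven atoms, six of them carbon and one of them sulfur. Going round from the sulfur, the sequence is S8, C3, C4, C2, C5, C7, C9, and C9 closes the ring back onto S8. The two double bonds of the ring are C4-C2 and C5-C7, and they are linked through the single bond between C2 and C5. S8 carries two oxygen atoms, each drawn with a double bond.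

What stands on and beside the atoms that part from sulfur? C3 and C9 are both methylene groups, and each has S8 as one neighbour. The other neighbour of C3 is C4, a ring carbon with one hydrogen atom. The other neighbour of C9 is C7, which carries the cyano group and has no hydrogen atom. The cyano group therefore stands next to C9, and nothing but hydrogen stands on the corresponding carbon next to C3. As drawn, the two bonds to sulfur differ in this one substituent.

What becomes of the six carbon atoms? With S8 gone, they form an open chain in the sequence C3, C4, C2, C5, C7, C9, and C3 and C9 are its two methylene ends. The double bonds of the chain are drawn in new places. C3-C4 rises to a double bond, C2-C5 rises to a double bond, and C7-C9 rises to a double bond. C4-C2 drops to a single bond, and C5-C7 drops to a single bond. The result is `[CH2:3]=[CH:4]/[CH:2]=[CH:5]\[C:7](=[CH2:9])C#N`, with three double bonds in a row of alternating bonds, and with the cyano group still on C7.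

What becomes of the sulfur? S8 keeps both of its oxygen atoms and has no carbon neighbour left, and it ends as `O=S=O`.

At B3LYP-D3(BJ)/def2-SVP in the gas phase: electronic energies, counted from the minimum at the reactant end of the path; a bond's progress is the share made of its change in Wiberg bond order between the path's two ends.

20.9 kcal/mol up to the saddle point, +11.9 kcal/mol from end to end of the path.

The saddle point has C3-S8 at 2.39 Å (bond order 0.25) and C9-S8 at 2.38 Å (bond order 0.27).

There the two breaking bonds have come 65% of their way on the mean; in its class, 106 steps computed alike, the median is 64% and eight of ten lie between 59% and 67%: this step lies inside that span.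

Of these steps the half with a reaction energy of +12.3 kcal/mol or under has its saddle points at a median of 63%, the other half at 65%: 2 points apart, the less uphill half the less far along, but step by step the tie is weak (a correlation of +0.47 between reaction energy and progress; under +0.50): in this class the two halves do not part clearly; this step is of the less uphill half.

Three classes computed alike, in the order of their median reaction energies, each with that median and with the median of how far the bonds have come at its saddle points: a hydride shift from boron to carbon in the Lewis adduct of a borane and a carbonyl compound, 238 steps: -37.7 kcal/mol, 9%; a propargyl Claisen-type [3,3]-sigmatropic rearrangement to an allene, 206 steps: -23.6 kcal/mol, 39%; this step's class, 106 steps: +12.3 kcal/mol, 64%.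

On a next step of this step's class allow for 5 points to either side of the class's median: eight of ten or more of its steps lie within that. Oxidised sulfur needs a larger basis than def2-SVP. With the geometries unchanged, a better level, ωB97M-V/def2-TZVP, gives this step a barrier of 36.9 kcal/mol and a reaction energy of +20.9 kcal/mol. At ωB97M-V/def2-TZVP the median reaction energy for this step's class would be about +22 kcal/mol in place of +12.3 kcal/mol.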